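`C/[N+:7]([CH2-:2])=[CH:1]/C.c1ccc(C[C:4]#[CH:6])nc1`

The left-hand partner is a chain of three atoms, C1, N7 and C2. N7 sits in the middle, carries a methyl group and bears the formal positive charge. C1 carries a methyl group and one hydrogen and is drawn double-bonded to N7. C2 is a methylene end with the formal negative charge, joined to N7 by a single bond. The other partner is a terminal alkyne. C6 carries the one hydrogen of the triple bond. C4 carries a methylene group, and that methylene group links it to a pyridine ring at the carbon next to the ring nitrogen. C1 and C2 are the two ends of the chain, and C4 and C6 are the two ends of the triple bond.

The reaction as drawn is `C/[N+:7]([CH2-:2])=[CH:1]/C.c1ccc(C[C:4]#[CH:6])nc1>>C[N:7]1[CH2:2][CH:6]=[C:4](Cc2ccccn2)[C@@H:1]1C`. The step drawn here, read from left to right, is a 1,3-dipolar cycloaddition of an azomethine ylide to an alkyne.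

Reading the two sides against each other, C1 ends up bonded to C4, and C2 to C6. Two bonds form, C1-C4 and C2-C6. The product holds a five-membered ring of N7, C2, C6, C4 and C1. C1-N7 drops to a single bond, and C4-C6 drops to a double bond. C1 keeps its hydrogen and its methyl group, and it is the one stereocentre drawn in the product. C6 keeps its hydrogen, and C2 remains a methylene group, now inside the ring.

To follow the path, the atoms to watch are the two carbon pairs, C1 with C4 and C2 with C6. Unless the sentence names something else, read every energy as electronic energy at B3LYP-D3(BJ)/def2-SVP in the gas phase and every barrier as measured from the complex of the two partners. The charges are IAO charges and the bond orders are of Wiberg's kind, in the IAO basis. For those pairs, once 1% of the stretch of the path in which the bonds change lies behind, the electronic energy at B3LYP-D3(BJ)/def2-SVP in the gas phase has come to 2.8 kcal/mol above the complex of the two partners; C1-C4 measures 2.77 Å (bond order 0.06), C2-C6 measures 2.80 Å (0.08).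

Where does the transition state lie along the path? 27% of the stretch of the path in which the bonds change lies before the transition state.

How high is the barrier to closing C1-C4 and C2-C6? The path has a barrier that comes to 5.9 kcal/mol in electronic energy above the complex of the two partners at B3LYP-D3(BJ)/def2-SVP in the gas phase. Beside it stands a barrier that comes to 7.4 kcal/mol in electronic energy above the complex of the two partners at ωB97M-V/def2-TZVP//B3LYP-D3(BJ)/def2-SVP in the gas phase.

How far have C1-C4 and C2-C6 come at the transition state? At the transition state the two forming bonds stand, on average, at 21% of their change in bond order; under 40% counts as early and over 60% as late, so it is early; the per cent of the stretch measures something else, the place on the way. Along the path the bonds change in one stage.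

Back to C1 with C4 and C2 with C6: once 27% of the stretch of the path in which the bonds change lies behind, the electronic energy at B3LYP-D3(BJ)/def2-SVP in the gas phase has come to 5.9 kcal/mol above the complex of the two partners; C1-C4 measures 2.46 Å (bond order 0.21), C2-C6 measures 2.49 Å (0.24). From the point at 27% of that stretch the energy has 83.1 kcal/mol yet to fall to the minimum at the product end of the path. The calculation finds a reaction energy that comes to -77.2 kcal/mol in electronic energy between the minima at the two ends of the path at B3LYP-D3(BJ)/def2-SVP in the gas phase.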